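As drawn, the dipole `[CH:3]#[N+:1][NH-:5]` is a chain of three atoms: C3 carries one hydrogen, N1 in the middle carries the positive formal charge, and N5 at the other end carries one hydrogen and the negative formal charge. Its partner `CC[C:4]#[C:6]C(=O)OC` is an alkyne with an ethyl group on C4 and a methyl ester group on C6. In the product `CC[c:4]1[cH:3][n:1][nH:5][c:6]1C(=O)OC` a new bond C3-C4 forms and a new bond N5-C6 forms, so a ring closes. The reacting atoms form a ring of five atoms at the transition state.

The forecaster reasoned that an unstabilised dipole of this kind should be reactive. It reasoned that the ester group should bring down the empty orbital of the alkyne, so that the electronic barrier should be low. For the reaction energy the forecaster argued that pi bonds of a high-energy dipole and an alkyne would be traded for sigma bonds, and that the cyclic conjugation of the product ring should add to the energy released.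

A convention is needed at this point: barriers are counted from the separated molecules; unless something else is named they are given in electronic energy, in the gas phase, at ωB97M-V/def2-TZVP//B3LYP-D3(BJ)/def2-SVP. For this saddle point the calculation gives a barrier in electronic energy above the separated molecules at ωB97M-V/def2-TZVP//B3LYP-D3(BJ)/def2-SVP in the gas phase that comes to 7.2 kcal/mol. On the height of the climb, the blind forecast of 10.0 kcal/mol for the barrier in electronic energy above the separated molecules at ωB97M-V/def2-TZVP//B3LYP-D3(BJ)/def2-SVP in the gas phase lies 2.8 kcal/mol over the calculated value. The blind forecast of -76.0 kcal/mol for the reaction energy in electronic energy between the separate, relaxed molecules of the two sides at ωB97M-V/def2-TZVP//B3LYP-D3(BJ)/def2-SVP in the gas phase lies 39.3 kcal/mol over the calculated value.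

The same saddle point can be quoted in other kinds of energy. Zero-point energy is the vibrational energy that a molecule keeps even in its lowest vibrational state. Once it is included, going from electronic energy to electronic energy with zero-point energy at B3LYP-D3(BJ)/def2-SVP in the gas phase raises the barrier, counted from the separated molecules, by 1.1 kcal/mol. As for the thermal terms, going from electronic energy to enthalpy at B3LYP-D3(BJ)/def2-SVP in the gas phase moves the barrier, counted from the separated molecules, by 0.6 kcal/mol, which counts as about the same. The step to free energy comes next: going from electronic energy to free energy (harmonic, 1 atm) at B3LYP-D3(BJ)/def2-SVP in the gas phase raises the barrier, counted from the separated molecules, by 13.6 kcal/mol. With the low modes treated after Grimme, the result is a barrier in free energy (low modes after Grimme, 1 atm) above the separated molecules at ωB97M-V/def2-TZVP//B3LYP-D3(BJ)/def2-SVP in the gas phase that comes to 20.7 kcal/mol. A change of standard state leaves a barrier in free energy (low modes after Grimme, 1 M) above the separated molecules at ωB97M-V/def2-TZVP//B3LYP-D3(BJ)/def2-SVP in the gas phase that comes to 18.8 kcal/mol.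

What remains is the level of theory on fixed geometries: keeping the structures of the saddle point and of the minima on both sides as B3LYP-D3(BJ)/def2-SVP gave them, the barrier in electronic energy above the separated molecules in the gas phase is 4.0 kcal/mol at B3LYP-D3(BJ)/def2-SVP, 5.0 kcal/mol at M06-2X/6-31G(d), 7.9 kcal/mol at ωB97X-D/6-311+G(d,p) and 7.2 kcal/mol at ωB97M-V/def2-TZVP. Against the level of the geometry itself, going from B3LYP-D3(BJ)/def2-SVP to ωB97X-D/6-311+G(d,p)//B3LYP-D3(BJ)/def2-SVP, in electronic energy in the gas phase, raises the barrier, counted from the separated molecules, by 3.9 kcal/mol.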